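Student: How high is the barrier when `C=[N+]=[N-]` adds to `C=CN(C)C`, and how far does the number depend on the level that is asked?

Start with the drawn structures. In `[CH2:3]=[N+:4]=[N-:5]` a methylene carbon, C3, is joined to the central nitrogen N4, which carries the formal positive charge, and the end nitrogen N5 carries the formal negative charge. In `CN(C)[CH:9]=[CH2:8]` the alkene carbon C9 bears the dimethylamino group, and its neighbour C8 is a plain methylene end. The product `CN(C)[C@H:9]1[CH2:3][N:4]=[N:5][CH2:8]1` is a ring of five atoms as drawn, in which C9 still holds the dimethylamino group.

Two bonds form: C3-C9 is a new bond, and N5-C8 is a new bond. C3-N4 drops to a single bond, and C9-C8 drops to a single bond. At the saddle point the reacting atoms form a ring of five atoms. The saddle point and the minima on both sides were optimised at B3LYP-D3(BJ)/def2-SVP, and every other level is a single point on those geometries.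

What does the climb cost at the geometry's own level? What do the other levels give for it? And by how much does each of them stand apart from the geometry's own level?

A word on conventions comes before any energy: what follows is electronic energy at B3LYP-D3(BJ)/def2-SVP in the gas phase wherever nothing else is named, with each barrier counted from the separated molecules.

Now the barriers, level by level: with the saddle point and the minima on both sides kept as optimised at B3LYP-D3(BJ)/def2-SVP, the barrier in electronic energy above the separated molecules in the gas phase comes to 18.3 kcal/mol at B3LYP-D3(BJ)/def2-SVP, 21.7 kcal/mol at B3LYP/6-31G(d), 20.7 kcal/mol at M06-2X/6-311+G(d,p), 17.8 kcal/mol at PBE0-D3(BJ)/def2-SVP and 23.6 kcal/mol at ωB97X-D/def2-TZVP.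

The reaction energies come next. At the geometry's own level the calculation finds a reaction energy in electronic energy between the separate, relaxed molecules of the two sides at B3LYP-D3(BJ)/def2-SVP in the gas phase that comes to -26.4 kcal/mol. The next level yields a reaction energy in electronic energy between the separate, relaxed molecules of the two sides at B3LYP/6-31G(d)//B3LYP-D3(BJ)/def2-SVP in the gas phase that comes to -26.4 kcal/mol. Then comes a reaction energy in electronic energy between the separate, relaxed molecules of the two sides at M06-2X/6-311+G(d,p)//B3LYP-D3(BJ)/def2-SVP in the gas phase that comes to -32.9 kcal/mol. After that stands a reaction energy in electronic energy between the separate, relaxed molecules of the two sides at PBE0-D3(BJ)/def2-SVP//B3LYP-D3(BJ)/def2-SVP in the gas phase that comes to -34.4 kcal/mol. The remaining level has a reaction energy in electronic energy between the separate, relaxed molecules of the two sides at ωB97X-D/def2-TZVP//B3LYP-D3(BJ)/def2-SVP in the gas phase that comes to -30.5 kcal/mol.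

That leaves the shifts, in the same order of levels. Set against B3LYP-D3(BJ)/def2-SVP, B3LYP/6-31G(d)//B3LYP-D3(BJ)/def2-SVP raises the barrier, counted from the separated molecules, by 3.5 kcal/mol, both in electronic energy in the gas phase. Set against B3LYP-D3(BJ)/def2-SVP, M06-2X/6-311+G(d,p)//B3LYP-D3(BJ)/def2-SVP raises the barrier, counted from the separated molecules, by 2.5 kcal/mol, both in electronic energy in the gas phase. Set against B3LYP-D3(BJ)/def2-SVP, PBE0-D3(BJ)/def2-SVP//B3LYP-D3(BJ)/def2-SVP moves the barrier, counted from the separated molecules, by 0.5 kcal/mol, which counts as about the same, both in electronic energy in the gas phase. Set against B3LYP-D3(BJ)/def2-SVP, ωB97X-D/def2-TZVP//B3LYP-D3(BJ)/def2-SVP raises the barrier, counted from the separated molecules, by 5.3 kcal/mol, both in electronic energy in the gas phase.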